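`C[C:6]1=[C:3](C(F)(F)F)[CH2:7][S:5](=O)(=O)[CH2:4]1`

Two bonds have to break in this reaction, C7-S5 and C4-S5, and the new bonding lies within the carbon skeleton: C7-C3 rises to a double bond, C6-C4 rises to a double bond, and C3-C6 drops to a single bond. No bond forms between atoms that start apart, and none of the bonds between carbon atoms breaks. The whole change is `C[C:6]1=[C:3](C(F)(F)F)[CH2:7][S:5](=O)(=O)[CH2:4]1>>C[C:6]([C:3](C(F)(F)F)=[CH2:7])=[CH2:4].O=[S:5]=O`.

The reactant, `C[C:6]1=[C:3](C(F)(F)F)[CH2:7][S:5](=O)(=O)[CH2:4]1`, is a five-membered ring of four carbon atoms and one sulfur atom. S5 carries two oxygen atoms and is bonded to the two methylene carbons, C7 and C4. The remaining ring atoms, C3 and C6, are joined by the ring's double bond; C3 bears the trifluoromethyl group and C6 the methyl group. Removing S5 with its two oxygen atoms gives sulfur dioxide, `O=[S:5]=O`, and the open chain `[CH2:4]=[C:6](C)[C:3](=[CH2:7])C(F)(F)F`, in which C7, C3, C6 and C4 form a run of double, single and double bonds. C7 is attached to the carbon that bears the trifluoromethyl group and C4 to the carbon that bears the methyl group, so the two bonds to S5 stand in different surroundings as drawn.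

Several matters are open at this stage. How high is the barrier to the loss of sulfur dioxide? Where along the path does the transition state lie? Do C7-S5 and C4-S5 change together or one after the other? And how many stages does the path have?

For the energies that follow, the level is B3LYP-D3(BJ)/def2-SVP in the gas phase and the energies are given in electronic energy, unless something else is named; a barrier is counted from the minimum at the reactant end of the path. Throughout, bond orders are Wiberg bond orders in the IAO basis and charges are IAO charges.

The atoms to watch along the path are S5 and its two carbon neighbours, C7 and C4. For these three atoms, 26% into the stretch of the path in which the bonds change, the electronic energy at B3LYP-D3(BJ)/def2-SVP in the gas phase stands at 13.6 kcal/mol above the minimum at the reactant end of the path; C7-S5 is 2.10 Å long (bond order 0.56), C4-S5 is 1.95 Å long (0.65).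

The next thing to look for is the top of the path, where the molecule passes from the ring side to the side of the two products. As for its place, the transition state lies at 52% of the stretch of the path in which the bonds change, and judged by how far the bond changes have come, the transition state is central. The calculation gives the step a barrier of 20.9 kcal/mol in electronic energy above the minimum at the reactant end of the path at B3LYP-D3(BJ)/def2-SVP in the gas phase. Beside it stands a barrier of 34.9 kcal/mol in electronic energy above the minimum at the reactant end of the path at ωB97M-V/def2-TZVP//B3LYP-D3(BJ)/def2-SVP in the gas phase.

That leaves the pair of bonds to S5 and the question of their sequence. C7-S5 is half changed at 45% of the stretch of the path in which the bonds change, and C4-S5 is half changed at 53% of that stretch.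

Now comes the descent towards the open chain and sulfur dioxide, and the same two distances are the ones to look at. Toward the product end, 77% into the stretch of the path in which the bonds change, the electronic energy at B3LYP-D3(BJ)/def2-SVP in the gas phase stands at 15.3 kcal/mol above the minimum at the reactant end of the path; C7-S5 is 2.67 Å long (bond order 0.10), C4-S5 is 2.50 Å long (0.17). Seen from end to end, the path has a single stage.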